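`CCOC(=O)[C:3](=[CH2:1])[CH2:7][N+:9](C)(C)[O-:2]>>CCOC(=O)[C:3]([CH2:1][O:2][N:9](C)C)=[CH2:7]`

`CCC(=O)[C:3](=[CH2:1])[CH2:7][N+:9](C)(C)[O-:2]>>CCC(=O)[C:3]([CH2:1][O:2][N:9](C)C)=[CH2:7]`

As drawn, from left to right, either reaction is a [2,3]-Meisenheimer rearrangement of an allylic amine oxide.

One group is all that separates these two: the substituent on C3. The ethoxycarbonyl member has an ester there, a carbonyl carbon bonded to C3 and to an ethoxy oxygen. The propanoyl member has a ketone there, a carbonyl carbon bonded to C3 and to an ethyl group. The rest of the drawing is common to both. N9 carries a formal plus charge and is bonded to two methyl groups, to C7 and to O2, which carries the formal minus charge. C7 is a methylene joined to C3, and C3 is double-bonded to the terminal methylene C1.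

In both reactions, C1-O2 forms and C7-N9 breaks. Along the carbon chain, C1-C3 drops to a single bond and C3-C7 rises to a double bond. The nitrogen-oxygen link stays in place. Note for later: the varied group sits on C3, an atom outside the forming and breaking bonds and directly next to C1 and C7, the carbon ends of those bonds.

Each product is an uncharged hydroxylamine ether: O2 bridges C1 and N9, N9 is a dimethylamino nitrogen, and C7 is now a terminal methylene on C3.

The two barriers have the same kind of zero: the reactant at its lowest located minimum; the geometries come from B3LYP-D3(BJ)/def2-SVP for both levels; two barriers that lie 1.0 kcal/mol or less apart count as too close to call; the numbers compared are electronic energies in the gas phase.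

For the ethoxycarbonyl member the barrier at B3LYP/def2-SVP is 9.7 kcal/mol, for the propanoyl member it is 11.1 kcal/mol; the ethoxycarbonyl member's is the lower by 1.4 kcal/mol.

At B3LYP-D3(BJ)/def2-SVP the calculation gives 9.7 kcal/mol for the ethoxycarbonyl member and 10.0 kcal/mol for the propanoyl member, a gap of 0.3 kcal/mol: too close to call.

The ethoxycarbonyl member's barrier moves by 0.0 kcal/mol from B3LYP/def2-SVP to B3LYP-D3(BJ)/def2-SVP, the propanoyl member's by -1.1 kcal/mol; the gap between the two, counted as the propanoyl member's barrier less the ethoxycarbonyl member's, changes from +1.4 kcal/mol to +0.3 kcal/mol, by 1.1 kcal/mol.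

For the 196 pairs counted in this class, which 103 reactions make up, 0.6 kcal/mol is the median size of a barrier's move and 0.4 kcal/mol that of a gap's; eight of ten gaps move by 0.7 kcal/mol or less; the order that is called at B3LYP/def2-SVP, in 123 pairs, stands at B3LYP-D3(BJ)/def2-SVP in 101, is turned round in none and is too close to call in 22; this pair is one of those counted.

Where a further pair of the class comes in, the estimate of the gap at B3LYP-D3(BJ)/def2-SVP is the gap at B3LYP/def2-SVP, to within 0.7 kcal/mol in eight cases of ten; the barriers themselves move somewhat further: 0.6 kcal/mol in the median against 0.4 kcal/mol, less than twice as far; these numbers leave aside how near either level comes to the truth.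

This pair's gap moves by 1.1 kcal/mol, beyond the allowance of 0.7 kcal/mol; the ethoxycarbonyl member has the lower barrier at B3LYP/def2-SVP; at B3LYP-D3(BJ)/def2-SVP the two are too close to call.

How often such an estimate holds was counted on some computed cases of the class; for further cases it may hold less often.

The barriers are better taken from ωB97M-V/def2-TZVP, which on the same geometries gives 16.8 kcal/mol for the ethoxycarbonyl member and 17.3 kcal/mol for the propanoyl member.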